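Two carbon-carbon bonds have to be made when `CC[C:3]#[N+:1][CH2-:7]` meets `C1CO[CH:8]=[CH:2]C1`, and C2-C8 drops to a single bond while N1-C3 drops from a triple to a double bond. Nothing is severed outright. In the open-chain molecule, C7 is the methylene carbon on N1, and the drawing gives it a formal negative charge and N1 a formal positive one. C3 is the other carbon on N1, and it bears the ethyl group. In the ring molecule, C2 and C8 are the two carbons of the double bond, and C8 carries the ring oxygen.

In which ways can these four carbons pair up? There are two. On path 1, C3-C2 and C7-C8 form: `CC[C:3]#[N+:1][CH2-:7].C1CO[CH:8]=[CH:2]C1>>CC[C:3]1=[N:1][CH2:7][C@@H:8]2OCCC[C@H:2]12`. On path 2, C3-C8 and C7-C2 form: `CC[C:3]#[N+:1][CH2-:7].C1CO[CH:8]=[CH:2]C1>>CC[C:3]1=[N:1][CH2:7][C@H:2]2CCCO[C@@H:8]12`. Each product holds a five-membered ring fused to the six-membered ring that contains the oxygen. Walking round the new ring gives C3, N1, C7, C8, C2 on path 1 and C3, N1, C7, C2, C8 on path 2. The ethyl group stays on C3 throughout. The paths differ in which carbon of the open-chain molecule ends up bonded to C8, the carbon that holds the oxygen: C7 on path 1, C3 on path 2.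

Three questions stay open. How far have the new bonds come at each transition state? What barrier does each path show? What sets the two transition states apart?

Start with path 1 and its saddle point. Bond orders are Wiberg bond orders in the IAO basis, at B3LYP-D3(BJ)/def2-SVP. The optimised structure has C3-C2 at 2.38 Å and C7-C8 at 2.41 Å at the transition state of path 1. C3-C2 has covered 26% of the way to its product bond order, and C7-C8 has covered 27% of the way to its product bond order.

Path 2 has a saddle point of its own, with the new bonds joining the other pairs of carbons. Here the computed structure has C3-C8 at 2.30 Å and C7-C2 at 2.53 Å at the transition state of path 2. C3-C8 has covered 28% of the way to its product bond order, and C7-C2 has covered 25% of the way to its product bond order.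

How high do these two saddle points stand? The setting, unless another is named: electronic energy, ωB97M-V/def2-TZVP//B3LYP-D3(BJ)/def2-SVP, the gas phase, with a barrier measured from the separated molecules. In the calculation, the barrier in electronic energy above the separated molecules at ωB97M-V/def2-TZVP//B3LYP-D3(BJ)/def2-SVP in the gas phase on path 2, 12.0 kcal/mol, and that on path 1, 11.9 kcal/mol, are about the same.

Does either path stand clear of the other? Set side by side, the barrier in electronic energy above the separated molecules at ωB97M-V/def2-TZVP//B3LYP-D3(BJ)/def2-SVP in the gas phase of path 1 and that of path 2 lie 0.1 kcal/mol apart, which counts as about the same. Path 1 and path 2 lie too close to name a winner.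

What, then, tells the two transition states apart? Take the two lengths on path 2. C3-C8 at the transition state of path 2, 2.30 Å, is shorter than C7-C2, 2.53 Å.

Does the progress of the bonds within each path tell a different story? At the transition state of path 2, C3-C8 and C7-C2 are about equally far along, and at the transition state of path 1, C7-C8 and C3-C2 are about equally far along.

Where on the way from the starting molecules do the saddle points lie? The transition state is early in both paths.

What of the two products, once both rings are closed? The reaction energy in electronic energy between the separate, relaxed molecules of the two sides at ωB97M-V/def2-TZVP//B3LYP-D3(BJ)/def2-SVP in the gas phase on path 1, -75.2 kcal/mol, is lower than that on path 2, -73.5 kcal/mol.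

And how do the barriers stand at the level used for the geometries? The barrier in electronic energy above the separated molecules at B3LYP-D3(BJ)/def2-SVP in the gas phase on path 2, 8.5 kcal/mol, and that on path 1, 8.7 kcal/mol, are about the same.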